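`C[C:2]1=[CH:4][CH:7]=[CH:3]C1.O=C(C(F)(F)F)[CH:9]=[CH2:6]`

Two carbon-carbon bonds have to be made in this step, and none has to be broken outright. C2-C6 forms between the methyl-bearing ring carbon of the diene `C[C:2]1=[CH:4][CH:7]=[CH:3]C1` and the methylene end of the enone `O=C(C(F)(F)F)[CH:9]=[CH2:6]`. C3-C9 forms between the other diene terminus and the carbon that carries the trifluoroacetyl group. Within the diene, C2-C4 drops to a single bond and C7-C3 drops to a single bond, while C4-C7 rises to a double bond. In the enone, C6-C9 drops to a single bond. The outcome is the bicyclic ketone `C[C@@:2]12[CH:4]=[CH:7][C@@H:3](C1)[C@H:9](C(=O)C(F)(F)F)[CH2:6]2`, in which C2 and C3 are the bridgeheads.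

At the saddle point the reacting atoms form a ring of six atoms, in an endo arrangement with the enone s-cis. This saddle point and the minima on both sides were optimised at B3LYP-D3(BJ)/def2-SVP in the gas phase. The remaining levels considered here enter as single points on those structures. What this case can show is limited to one matter. How high is the barrier at the geometry's own level, and what does each further level give for it? How do the reaction energies stand at these levels?

A convention comes before the numbers: unless something else is named, an energy here is an electronic energy at B3LYP-D3(BJ)/def2-SVP in the gas phase, and a barrier is counted from the separated molecules.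

For the barriers, the barrier in electronic energy above the separated molecules in the gas phase, always with the saddle point and the minima on both sides as optimised at B3LYP-D3(BJ)/def2-SVP, comes to 1.3 kcal/mol at B3LYP-D3(BJ)/def2-SVP, 1.0 kcal/mol at B3LYP-D3(BJ)/6-31G(d) and 7.4 kcal/mol at ωB97M-V/def2-TZVP.

The reaction energies are taken in the same order of levels. At the geometry's own level the calculation finds a -28.6 kcal/mol reaction energy in electronic energy between the separate, relaxed molecules of the two sides at B3LYP-D3(BJ)/def2-SVP in the gas phase. With the second basis set under the same functional, the result is a -28.8 kcal/mol reaction energy in electronic energy between the separate, relaxed molecules of the two sides at B3LYP-D3(BJ)/6-31G(d)//B3LYP-D3(BJ)/def2-SVP in the gas phase. The third level yields a -31.2 kcal/mol reaction energy in electronic energy between the separate, relaxed molecules of the two sides at ωB97M-V/def2-TZVP//B3LYP-D3(BJ)/def2-SVP in the gas phase.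

There remain the shifts of the barrier against the level of the geometry. For the change of basis set alone, set against B3LYP-D3(BJ)/def2-SVP, B3LYP-D3(BJ)/6-31G(d)//B3LYP-D3(BJ)/def2-SVP moves the barrier, counted from the separated molecules, by 0.3 kcal/mol, which counts as about the same, both in electronic energy in the gas phase. For the third level, set against B3LYP-D3(BJ)/def2-SVP, ωB97M-V/def2-TZVP//B3LYP-D3(BJ)/def2-SVP raises the barrier, counted from the separated molecules, by 6.1 kcal/mol, both in electronic energy in the gas phase.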